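The acetyl member, then the formyl member: `C/[N+:8]([CH2-:6])=[CH:7]\C#N.CC(=O)[C:5](C)=[CH2:2]>>CC(=O)[C@@:5]1(C)[CH2:6][N:8](C)[C@H:7](C#N)[CH2:2]1` and `C/[N+:8]([CH2-:6])=[CH:7]\C#N.C[C:5](C=O)=[CH2:2]>>C[N:8]1[CH2:6][C@:5](C)(C=O)[CH2:2][C@H:7]1C#N`.

The pair shown is made of two reactions of a single class: from left to right as drawn, a 1,3-dipolar cycloaddition of an azomethine ylide to an alkene each time.

Same in both: the left-hand side holds two separate molecules, and one of them is the same ylide `C/[N+:8]([CH2-:6])=[CH:7]\C#N`, with a formal negative charge on the methylene carbon C6, a formal positive charge on N8, a double bond from N8 to C7, and a cyano group on C7. The other molecule is an alkene with a terminal methylene carbon C2 double bonded to C5, and C5 carries a methyl group. Acetyl member: the alkene is `CC(=O)[C:5](C)=[CH2:2]`. Formyl member: it is `C[C:5](C=O)=[CH2:2]`. Right-hand side, one neutral molecule per reaction: `CC(=O)[C@@:5]1(C)[CH2:6][N:8](C)[C@H:7](C#N)[CH2:2]1` for the acetyl member, `C[N:8]1[CH2:6][C@:5](C)(C=O)[CH2:2][C@H:7]1C#N` for the formyl member. Each has a five-membered ring made of N8, C6, C5, C2 and C7. New in both: the bonds C7-C2 and C6-C5. C7-N8 drops to a single bond, C2-C5 drops to a single bond, and the formal charges on C6 and N8 are gone. The one changed group is the carbonyl group on C5: acetyl in the acetyl member, formyl in the formyl member. It sits directly on C5 on both sides, an atom whose bonds change: on the alkene carbon at left, on the ring carbon at right, where C5 is joined to C6 and C2.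

Right-hand side less left-hand side, taken between the separate, relaxed molecules of the two sides: that is either member's reaction energy; lower means more negative or less positive, and a lower member is named only where the two differ by more than 1.0 kcal/mol; the structures of reactants and products were optimised once, at B3LYP-D3(BJ)/def2-SVP, and their harmonic frequencies come from that level too; the level B3LYP-D3(BJ)/def2-SVP and the gas phase are common to the four reaction energies; free energy is meant at 298.15 K, with each molecule as an ideal gas at 1 atm; where two molecules become one, the free motion of two is traded for vibration in one, and the entropy so lost puts the reaction energy in free energy above the electronic one.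

In electronic energy, -53.5 kcal/mol is computed as the reaction energy of the acetyl member, -52.2 kcal/mol as that of the formyl member; the acetyl member's reaction energy is the lower of the two, by 1.3 kcal/mol.

In free energy the reaction energy of the acetyl member is -34.8 kcal/mol and that of the formyl member -33.8 kcal/mol: too close to call, the difference being 1.0 kcal/mol.

Run the formyl member's reaction forwards and the acetyl member's backwards, on paper: the energy of that exchange is the formyl member's reaction energy less the acetyl member's.

The shifts from electronic energy to free energy are +18.7 kcal/mol (the acetyl member) and +18.4 kcal/mol (the formyl member); that takes the difference from +1.3 kcal/mol to +1.0 kcal/mol: a change of 0.3 kcal/mol.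

Within the class (381 counted pairs from 354 reactions), one reaction energy shifts by 18.6 kcal/mol and a pair's difference by 0.5 kcal/mol (median sizes); in eight pairs out of ten the difference changes by 1.0 kcal/mol at most; 298 pairs can be ranked in electronic energy, and in free energy the ranking is unchanged in 278, reversed in none and lost, as too close, in 20; that count includes this pair.

If the pair is a new one of this class, no correction is applied: the difference in electronic energy is taken over in free energy, and eight times out of ten that misses by 1.0 kcal/mol or less; the lower member stays the lower in 278 of 298 pairs that can be ranked; one reaction energy alone shifts by 18.6 kcal/mol in the median, at least double the 0.5 kcal/mol of a difference; whether the harmonic treatment is right in itself, these counts do not say.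

For this pair the rule is off by 0.3 kcal/mol, a miss within the 1.0 kcal/mol that covers eight pairs in ten; the acetyl member lies lower in electronic energy, while in free energy no lower member can be named.

How often such an estimate holds was counted on some computed cases of the class; for further cases it may hold less often.

With the geometries unchanged, a better level, ωB97M-V/def2-TZVP, gives electronic reaction energies of -62.1 kcal/mol for the acetyl member and -60.8 kcal/mol for the formyl member.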